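I read the structures as drawn. The reactants are `C[CH:1](C)[CH:9](O)[OH:3]` and `[CH:5]#[C:2]C`. In the diol, C1 carries two methyl groups and is bonded to C9. C9 carries two hydroxyl groups, and one of them is O3 with H3 on it. In the alkyne, C2 carries a methyl group and C5 is the terminal carbon with one hydrogen. The products are `O=CO` and `C=C(C)C(C)C`.

I list the changes. C1-C9 breaks and H3-O3 breaks. C1-C2 forms and C5-H3 forms. C9-O3 rises to a double bond. C2-C5 is triple in the reactant and double in the product. I count the reacting atoms: C1, C9, O3, H3, C5, C2. That is a ring of six atoms at the transition state.

What would one expect without numbers? The forecaster reasoned that moving an alkyl group between two carbons should cost more than moving a hydrogen. It thought that a secondary carbon would overlap poorly in such a ring, and that the alkyne would be a stiff partner to attack from the side. The forecaster judged that the methyl group on C2 should help a little, and that the branching at C1 should loosen the breaking carbon-carbon bond. The forecaster expected the carbon-carbon cleavage to be the hard part. It should therefore be the more advanced at the saddle point, while the hydrogen would have come less far toward C5.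

The RGD1 data set reports no path followed from this saddle point at a DFT level; it assigned the saddle point to this reaction with a trained classifier. The saddle point and the energies are the set's: electronic energies at B3LYP-D3/TZVP in the gas phase, each side as the set optimised it, each molecule on its own. Ours, at B3LYP-D3(BJ)/def2-SVP on the set's geometries, are the bond orders (Wiberg, IAO basis) and the IAO charges.

I go to the geometry. The optimised saddle point has lengths of 1.18 Å for C5-H3 and 2.46 Å for C1-C2 and 1.48 Å for H3-O3 and 2.00 Å for C1-C9 at the transition state. I take the breaking carbon-carbon bond. The forecast of 2.05 Å for C1-C9 is 0.05 Å longer than the calculated value and counts as a hit. For the new bond to hydrogen, the forecast of 1.40 Å for C5-H3 is 0.22 Å longer than the calculated value.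

How far has each bond come? On the hydrogen side, H3-O3 has made 73% of its change in bond order, and C5-H3 has made 68% of its change in bond order. I check the pair against each other: H3-O3 and C5-H3 are about equally far along at the transition state. On the carbon side, C1-C9 has made 45% of its change in bond order at the transition state, and C1-C2 has made 29% of its change in bond order. Now hydrogen against carbon. The forecast that C1-C9 would be further along than C5-H3 at the transition state does not hold: C5-H3 is further along than C1-C9 at the transition state; by the shares of their change, 68% for C5-H3 and 45% for C1-C9.

Where does the saddle point stand as a whole? I commit to the average: the four forming and breaking bonds have made 53% of their change in bond order on average, and this is a central transition state.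

How high is the climb? The calculation gives a 72.9 kcal/mol barrier above the separate reactants. On that height, the blind forecast of 44.0 kcal/mol for the barrier lies 28.9 kcal/mol under the calculated value. I compare the two sides and find a reaction energy that comes to -30.6 kcal/mol. The way back faces a reverse barrier of 103.5 kcal/mol above the separate products.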